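Let's start with what is on the board, `FC(F)(F)O/[CH:2]=[CH:7]/[O:8][CH2:1][CH:6]=[CH2:5]`. C2 carries the trifluoromethoxy group and is double-bonded to C7. C7 carries O8, O8 is bonded to the methylene carbon C1, C1 is bonded to C6, and C6 is double-bonded to the terminal carbon C5. Now the product, `FC(F)(F)O[C@H:2]([CH2:5][CH:6]=[CH2:1])[CH:7]=[O:8]`. C2 still holds the trifluoromethoxy group and is now bonded to C5, while C7 and O8 make up an aldehyde group. We can read the changes straight off the two drawings. The new bond C2-C5 forms and O8-C1 breaks. C7-O8 rises to a double bond, and so does C1-C6, while C2-C7 and C6-C5 each drop to a single bond.

The step drawn here, read from left to right, is a Claisen-type [3,3]-sigmatropic rearrangement of an allyl vinyl or allyl aryl ether, sulfide or amine.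

At the saddle point the six reacting atoms form a ring, and its shape is a chair. We have that saddle point and the minima on both sides optimised at B3LYP-D3(BJ)/def2-SVP, and every other level here is a single point on those structures. How high is the barrier at each level, what is the reaction energy, and how far does each barrier stand from the one at the level of the geometry?

The level is B3LYP-D3(BJ)/def2-SVP in the gas phase and the energies are given in electronic energy, unless something else is named; a barrier is counted from the reactant at its lowest located minimum. Beginning with the level of the geometry itself, the calculation gives a 26.1 kcal/mol barrier in electronic energy above the reactant at its lowest located minimum at B3LYP-D3(BJ)/def2-SVP in the gas phase. For the whole step we write down a -18.9 kcal/mol reaction energy in electronic energy between the separate, relaxed molecules of the two sides at B3LYP-D3(BJ)/def2-SVP in the gas phase.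

The next level on the board keeps the functional and takes another basis set. Its single point yields a 23.4 kcal/mol barrier in electronic energy above the reactant at its lowest located minimum at B3LYP-D3(BJ)/6-31G(d)//B3LYP-D3(BJ)/def2-SVP in the gas phase. Beside that we note a -20.2 kcal/mol reaction energy in electronic energy between the separate, relaxed molecules of the two sides at B3LYP-D3(BJ)/6-31G(d)//B3LYP-D3(BJ)/def2-SVP in the gas phase. Going from B3LYP-D3(BJ)/def2-SVP to B3LYP-D3(BJ)/6-31G(d)//B3LYP-D3(BJ)/def2-SVP, in electronic energy in the gas phase, lowers the barrier, counted from the reactant at its lowest located minimum, by 2.7 kcal/mol.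

Now we change both the functional and the basis set. This single point comes out with a 28.3 kcal/mol barrier in electronic energy above the reactant at its lowest located minimum at PBE0-D3(BJ)/def2-TZVP//B3LYP-D3(BJ)/def2-SVP in the gas phase. On the same structures we also have a -19.0 kcal/mol reaction energy in electronic energy between the separate, relaxed molecules of the two sides at PBE0-D3(BJ)/def2-TZVP//B3LYP-D3(BJ)/def2-SVP in the gas phase. Going from B3LYP-D3(BJ)/def2-SVP to PBE0-D3(BJ)/def2-TZVP//B3LYP-D3(BJ)/def2-SVP, in electronic energy in the gas phase, raises the barrier, counted from the reactant at its lowest located minimum, by 2.2 kcal/mol.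

The last level keeps that basis set and changes the functional again. Here the board gets a 32.4 kcal/mol barrier in electronic energy above the reactant at its lowest located minimum at ωB97X-D/def2-TZVP//B3LYP-D3(BJ)/def2-SVP in the gas phase. Next to it goes a -20.2 kcal/mol reaction energy in electronic energy between the separate, relaxed molecules of the two sides at ωB97X-D/def2-TZVP//B3LYP-D3(BJ)/def2-SVP in the gas phase. Going from B3LYP-D3(BJ)/def2-SVP to ωB97X-D/def2-TZVP//B3LYP-D3(BJ)/def2-SVP, in electronic energy in the gas phase, raises the barrier, counted from the reactant at its lowest located minimum, by 6.3 kcal/mol.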